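`C[C:4](CC(F)(F)F)([CH3:1])[N+:3](=[O:6])[O-:7]`

Student: How much does the barrier of this step differ from one level of theory to the next?

Tutor: Let us begin with the drawing. C4 carries four groups: the nitro group through N3, the methyl carbon C1 with its hydrogen H1, a second methyl group, and a methylene that bears a trifluoromethyl group. N3 holds O6 and O7, with a formal positive charge on N3 and a formal negative charge on O7. The reaction as drawn is `C[C:4](CC(F)(F)F)([CH3:1])[N+:3](=[O:6])[O-:7]>>C[C:4](CC(F)(F)F)=[CH2:1].[N:3](=[O:6])[OH:7]`. The step drawn here, read from left to right, is a five-centre loss of nitrous acid from a nitroalkane. Compare the two sides. H1-C1 breaks, C4-N3 breaks, and H1-O7 forms, while C1-C4 rises to a double bond. That leaves two questions open. How high does the saddle point stand above the reactant, and what separates the molecules of the two sides? How far do those numbers differ between levels?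

The saddle point and the minima on both sides were optimised at B3LYP-D3(BJ)/def2-SVP, and every other level here is a single point on those geometries. To start with the geometry's own level, here the level is B3LYP-D3(BJ)/def2-SVP in the gas phase, energies are told in electronic energy and a barrier is measured from the reactant at its lowest located minimum, save where something else is named. For the saddle point, the calculation gives a 42.5 kcal/mol barrier at B3LYP-D3(BJ)/def2-SVP in the gas phase, in electronic energy, above the reactant at its lowest located minimum. Between the two sides lies a 26.4 kcal/mol reaction energy at B3LYP-D3(BJ)/def2-SVP in the gas phase, in electronic energy, between the separate, relaxed molecules of the two sides.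

Now take the first single point. The saddle point comes out with a 43.9 kcal/mol barrier at B3LYP/6-31G(d)//B3LYP-D3(BJ)/def2-SVP in the gas phase, in electronic energy, above the reactant at its lowest located minimum. The two sides are separated by a 21.1 kcal/mol reaction energy at B3LYP/6-31G(d)//B3LYP-D3(BJ)/def2-SVP in the gas phase, in electronic energy, between the separate, relaxed molecules of the two sides. In electronic energy in the gas phase, the change from B3LYP-D3(BJ)/def2-SVP to B3LYP/6-31G(d)//B3LYP-D3(BJ)/def2-SVP raises the barrier, counted from the reactant at its lowest located minimum, by 1.4 kcal/mol.

Keep that basis set and change the functional. This single point yields a 51.1 kcal/mol barrier at M06-2X/6-31G(d)//B3LYP-D3(BJ)/def2-SVP in the gas phase, in electronic energy, above the reactant at its lowest located minimum. For the two sides it yields a 28.0 kcal/mol reaction energy at M06-2X/6-31G(d)//B3LYP-D3(BJ)/def2-SVP in the gas phase, in electronic energy, between the separate, relaxed molecules of the two sides. In electronic energy in the gas phase, the change from B3LYP-D3(BJ)/def2-SVP to M06-2X/6-31G(d)//B3LYP-D3(BJ)/def2-SVP raises the barrier, counted from the reactant at its lowest located minimum, by 8.6 kcal/mol.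

A further functional comes next, with two basis sets in turn. The saddle point now has a 47.5 kcal/mol barrier at ωB97X-D/def2-SVP//B3LYP-D3(BJ)/def2-SVP in the gas phase, in electronic energy, above the reactant at its lowest located minimum. Its two sides have a 28.6 kcal/mol reaction energy at ωB97X-D/def2-SVP//B3LYP-D3(BJ)/def2-SVP in the gas phase, in electronic energy, between the separate, relaxed molecules of the two sides. In electronic energy in the gas phase, the change from B3LYP-D3(BJ)/def2-SVP to ωB97X-D/def2-SVP//B3LYP-D3(BJ)/def2-SVP raises the barrier, counted from the reactant at its lowest located minimum, by 5.0 kcal/mol.

Then the basis set changes while the functional stays. For the saddle point we now have a 45.1 kcal/mol barrier at ωB97X-D/def2-TZVP//B3LYP-D3(BJ)/def2-SVP in the gas phase, in electronic energy, above the reactant at its lowest located minimum. For the two sides we have a 21.9 kcal/mol reaction energy at ωB97X-D/def2-TZVP//B3LYP-D3(BJ)/def2-SVP in the gas phase, in electronic energy, between the separate, relaxed molecules of the two sides. In electronic energy in the gas phase, the change from B3LYP-D3(BJ)/def2-SVP to ωB97X-D/def2-TZVP//B3LYP-D3(BJ)/def2-SVP raises the barrier, counted from the reactant at its lowest located minimum, by 2.6 kcal/mol.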